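`OC[c:11]1[n:10][n:8][cH:3][n:4][n:1]1.C[C:6]#[CH:5]>>C[C:6]1=[CH:5][C@H:3]2[N:8]=[N:10][C@:11]1(CO)[N:1]=[N:4]2`

`OC[c:11]1[n:10][n:8][cH:3][n:4][n:1]1.[CH:6]#[CH:5]>>OC[C@:11]12[N:10]=[N:8][C@H:3]([N:4]=[N:1]1)[CH:5]=[CH:6]2`

Taken from left to right as drawn, each of the two reactions is a Diels-Alder reaction of an azine with an alkyne.

The methyl member and the hydrogen member have the same azine on the left-hand side: a six-membered ring of C3, N4, N1, C11, N10 and N8, with a hydroxymethyl group on C11 and a hydrogen on C3. Its partner on the left-hand side is an alkyne, with C5 and C6 joined by a triple bond and a hydrogen on C5. The right-hand side of each reaction is one bicyclic molecule, in which C5 and C6 bridge C3 and C11. The right-hand side has two bonds that the left-hand side lacks: C11-C6 and C3-C5 form. Every bonded pair of atoms on the left-hand side is still bonded on the right-hand side. N1-N4 and N10-N8 rise to double bonds. C11-N1, N4-C3, C11-N10 and N8-C3 drop to single bonds. C6-C5, a triple bond on the left-hand side, is a double bond on the right-hand side. The one group that is changed stands on C6: the methyl member has a methyl group there, the hydrogen member a hydrogen. On both sides the group sits on an atom whose bonds change, and on the right-hand side that atom carries the new bond C11-C6.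

Only the medium changes; the reaction energies stay electronic and at B3LYP-D3(BJ)/def2-SVP; two reaction energies within 1.0 kcal/mol of each other are too close to call; otherwise the more negative one is named as the lower; in the solvent model no structure is relaxed again: reactants and products stand as optimised in the gas phase; one definition serves both members: right-hand side less left-hand side, taken between the separate, relaxed molecules of the two sides.

Taken in the gas phase, the reaction energy is -41.5 kcal/mol in the methyl member's case and -43.0 kcal/mol in the hydrogen member's, so that the hydrogen member lies 1.5 kcal/mol lower.

The methyl member's reaction energy in a conductor-like polarizable continuum model of toluene amounts to -39.3 kcal/mol, the hydrogen member's to -41.0 kcal/mol, so that the hydrogen member lies 1.7 kcal/mol lower.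

On paper, the hydrogen member's reaction forwards and the methyl member's backwards add up to an exchange, whose energy is the hydrogen member's reaction energy less the methyl member's.

The shifts from the gas phase to the conductor-like model of toluene are +2.2 kcal/mol (the methyl member) and +2.0 kcal/mol (the hydrogen member); the difference reads -1.5 kcal/mol in the gas phase and -1.7 kcal/mol in the conductor-like model of toluene and so changes by 0.2 kcal/mol.

In this class, where 100 pairs of 84 reactions are counted, by size, reaction energies shift by 1.9 kcal/mol in the median and differences change by 0.2 kcal/mol; eight in ten differences change by no more than 0.4 kcal/mol; ranking is possible in the gas phase for 82 pairs: in the conductor-like model of toluene the ranking comes out the same in 78, opposite in none, too close to call in 4; the pairs counted for the class include this pair.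

In the case of one more pair from this class, the difference in the conductor-like model of toluene can be put equal to the one in the gas phase, a rule that is off by 0.4 kcal/mol or less eight times out of ten; in 78 of the 82 ranked pairs the lower member stays the same; a difference changes by 0.2 kcal/mol in the median, a reaction energy on its own shifts by 1.9 kcal/mol: at least twice as much; agreement between the two settings is counted; the accuracy of the continuum model is a separate matter.

This pair's own difference changes by 0.2 kcal/mol between the two settings, within the rule's 0.4 kcal/mol; and the hydrogen member keeps the lower reaction energy from the gas phase to the conductor-like model of toluene.

How often such an estimate holds was counted on some computed cases of the class; for further cases it may hold less often.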